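Which bonds change in the step drawn for this substituted four-membered ketone, and what does each reacting atom carry? In the reaction as drawn, `COC[C@@H:5]1[CH2:2][C:6](=O)[CH2:7]1>>COC[CH:5]=[CH2:7].O=[C:6]=[CH2:2]`, C5 carries a methoxymethyl group and one hydrogen, and C6 carries the carbonyl oxygen. The step drawn here, read from left to right, is a [2+2] cycloreversion of a cyclobutanone to a ketene and an alkene. The reactant `COC[CH:5]1[CH2:2][C:6](=O)[CH2:7]1` is a ring of four carbons, in which C2 and C7 are methylene carbons, each bonded to both C5 and C6. The C2-C5 bond breaks, and the C7-C6 bond breaks. These two bonds lie opposite each other in the ring. C2-C6 rises to a double bond in the ketene `[CH2:2]=[C:6]=O`, where C2 is a methylene end. C5-C7 rises to a double bond in the alkene `[CH2:7]=[CH:5]COC`, where C7 is a methylene end. Each barrier stands above the reactant at its lowest located minimum; the geometries are those optimised in the gas phase, and a solvent model enters by single-point energies on them; the level is B3LYP-D3(BJ)/def2-SVP throughout, and the kind of energy is electronic. For this step a barrier of 45.5 kcal/mol in a conductor-like polarizable continuum model of acetonitrile stands beside one of 46.6 kcal/mol in the SMD (solvation model based on density) continuum model of acetonitrile; the shift with the change of model is +1.1 kcal/mol. In the class as counted, 53 steps, the median of the shifts is +1.1 kcal/mol, and +0.8 kcal/mol to +1.4 kcal/mol is the span of eight in ten; this step is one of the counted; it lies within that span. Where a further step of this class comes in, add 1.1 kcal/mol to the value in the conductor-like model of acetonitrile, and the result estimates that step's barrier in the SMD model of acetonitrile, plus or minus 0.3 kcal/mol, the farthest that the span runs from its median; the margin is as wide as the shift scatters in the class and says nothing of a model's accuracy. Put to this step, the rule gives 45.5 kcal/mol plus 1.1 kcal/mol, or 46.6 kcal/mol: to the tenth the barrier computed in the SMD model of acetonitrile; had nothing been added, 1.1 kcal/mol would lie between the two.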